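The forecaster could see the two drawn structures, the list of bonds that change, the chair shape asked about and the level of theory; it could see no energy, no length and no bond order from the calculation. The reactant `C[Si](C)(C)/[CH:8]=[CH:7]/[O:6][CH2:4][CH:9]=[CH2:3]` is an allyl vinyl ether. Its oxygen O6 joins the vinyl carbon C7 to the allylic methylene C4, and a trimethylsilyl group stands on the other vinyl carbon, C8. In the product `C[Si](C)(C)[C@@H:8]([CH2:3][CH:9]=[CH2:4])[CH:7]=[O:6]` the silyl group still stands on C8, which now also carries the allyl chain through C3, and C7 has become the carbon of an aldehyde. Reading one structure against the other, C8-C3 forms and O6-C4 breaks. C7-O6 rises to a double bond and so does C4-C9. C8-C7 drops to a single bond, and C9-C3 drops to a single bond as well. The six reacting atoms C8, C7, O6, C4, C9 and C3 close a ring of six atoms at the transition state, in the chair shape.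

From these structures alone the forecaster reasoned toward four quantities. The forecaster thought that silicon on C8 could stabilise the character that develops at this carbon while the carbon-oxygen bond loosens. It reasoned that the aldehyde product should give the step a clear driving force. The barrier was therefore expected to lie a little under that of an allyl vinyl ether without the silyl group. For the geometry, the forecaster pictured a carbon-oxygen bond already stretched at the saddle point and a new carbon-carbon bond still long. The size of the silyl group was expected to lengthen the forming bond slightly. The forecaster judged that bond breaking would be further along than bond making, and that the saddle point would sit roughly midway between the two sides. The forecaster concluded that the transition state would be central.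

The geometry comes before the energies. The bond to be made starts as a contact between two alkene ends, and the optimised saddle point has C8-C3 at 2.36 Å at the transition state, against C8-C3 at 1.54 Å at the product end of the path. The blind forecast of 2.30 Å for C8-C3 at the transition state is 0.06 Å shorter than the calculated value and counts as a hit. The bond to be given up is the ether link of the allyl part, and along the path the calculation finds O6-C4 at 1.42 Å at the reactant end of the path and O6-C4 at 1.94 Å at the transition state. On this distance, the forecast of 1.95 Å for O6-C4 is 0.01 Å longer than the calculated value and counts as a hit.

How far the two bonds have come is a matter of bond orders; by bond order is meant the Wiberg bond order in the IAO basis, by charge the IAO charge, at B3LYP-D3(BJ)/def2-SVP. The saddle point carries a bond order of 0.31 for C8-C3 at the transition state and a bond order of 0.42 for O6-C4. Put as shares of the whole change, C8-C3 has made 31% of its change in bond order, while O6-C4 has made 55% of its change in bond order. For the pair, the two forming and breaking bonds have made 43% of their change in bond order on average. Where that places the saddle point on the way from ether to aldehyde: the blind forecast that the transition state would be central holds: the transition state is central.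

What remains is the height of the saddle point. The convention for the energies is this: barriers are counted from the reactant at its lowest located minimum; unless something else is named they are given in electronic energy with zero-point energy, in the gas phase, at ωB97M-V/def2-TZVP//B3LYP-D3(BJ)/def2-SVP. The step as a whole has a reaction energy in electronic energy with zero-point energy between the separate, relaxed molecules of the two sides at ωB97M-V/def2-TZVP//B3LYP-D3(BJ)/def2-SVP in the gas phase that comes to -16.3 kcal/mol. At the level of the geometry itself the climb comes out as a 27.0 kcal/mol barrier in electronic energy with zero-point energy above the reactant at its lowest located minimum at B3LYP-D3(BJ)/def2-SVP in the gas phase. The energy evaluated on that same geometry yields a 32.6 kcal/mol barrier in electronic energy with zero-point energy above the reactant at its lowest located minimum at ωB97M-V/def2-TZVP//B3LYP-D3(BJ)/def2-SVP in the gas phase. The blind forecast of 27.5 kcal/mol for the barrier in electronic energy with zero-point energy above the reactant at its lowest located minimum at ωB97M-V/def2-TZVP//B3LYP-D3(BJ)/def2-SVP in the gas phase lies 5.1 kcal/mol under the calculated value.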